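In `N#CC[N:4]=[N+:8]=[N-:1].CC[C:2]#[C:9]C>>CC[c:2]1[n:4](CC#N)[n:8][n:1][c:9]1C` two bonds have to be made, N4-C2 and N1-C9, and the multiple bonds C2-C9 and N8-N1 each give up part of their bonding. As drawn, from left to right, this step is a 1,3-dipolar cycloaddition of an azide to an alkyne. The azide `N#CC[N:4]=[N+:8]=[N-:1]` is a chain of three nitrogen atoms. Its substituted end, N4, carries a cyanomethyl group, a methylene carbon joined to a cyano group. N8 stands in the middle of the chain with a formal positive charge, and N1 is the terminal atom with a formal negative charge. The alkyne `C[C:9]#[C:2]CC` is an open chain of five carbon atoms with its triple bond between C2 and C9. C2 bears an ethyl group and C9 a methyl group. The product `CC[c:2]1[c:9](C)[n:1][n:8][n:4]1CC#N` holds a new five-membered triazole ring of three nitrogens and two carbons, in which N4 bears the cyanomethyl group along with its new bond to C2, and N1 has C9 as its new neighbour. Both barriers are electronic energies in the gas phase, counted from the complex of the two partners, on geometries from B3LYP-D3(BJ)/def2-SVP. 20.7 kcal/mol at B3LYP/def2-SVP, 19.2 kcal/mol at B3LYP-D3(BJ)/def2-SVP: this step's barrier moves by -1.5 kcal/mol between the two. That move has a median of -1.1 kcal/mol in its class (34 steps computed alike) and runs from -2.0 kcal/mol to -0.1 kcal/mol in eight of ten: this step lies inside that span. For a next step of this class computed alike, add the class's median to its barrier at B3LYP/def2-SVP and allow 1.0 kcal/mol either way for the barrier at B3LYP-D3(BJ)/def2-SVP: it held in eight of ten or more of these steps. This step's own two misses: 1.5 kcal/mol with nothing added, 0.4 kcal/mol with the median added (19.6 kcal/mol against 19.2 kcal/mol); the second is within the allowance. The 34 steps counted include this step.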